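In `[H]/N=C/[C:7](=[CH2:2])[CH2:9][C:8](C)(O)[NH2:1]>>[H]/[N:1]=[C:8](/C)O.[H]/N=C/[C:7]([CH3:2])=[CH2:9]`, one new bond has to form, C2-H1, and two have to break, N1-H1 and C8-C9. The hydrogen H1 passes from N1 to C2. C8-N1 rises to a double bond, C9-C7 rises to a double bond, and C7-C2 drops to a single bond. In the reactant N1 is attached to C8, C8 to C9, C9 to C7 and C7 to C2, so three carbon atoms lie between the nitrogen and the methylene end. C8 carries a methyl group and a hydroxyl group on both sides of the arrow, and the carbon-nitrogen double bond on C7 appears on both sides as well. The product that holds N1 and C8 is `[H]/[N:1]=[C:8](/C)O`, and the product that holds C2, C7 and C9 is `[H]/N=C/[C:7]([CH3:2])=[CH2:9]`. The saddle point and the minima on both sides were optimised at B3LYP-D3(BJ)/def2-SVP, and at the saddle point the reacting atoms form a ring of six atoms: C2, H1, N1, C8, C9 and C7. How high does this saddle point stand above the reactant end of the path? What energy separates the two ends? How far do these numbers differ from level to level? Barriers are counted from the minimum at the reactant end of the path; unless something else is named they are given in electronic energy, in the gas phase, at B3LYP-D3(BJ)/def2-SVP. For the climb to the saddle point, the calculation gives a barrier in electronic energy above the minimum at the reactant end of the path at B3LYP-D3(BJ)/def2-SVP in the gas phase that comes to 38.8 kcal/mol. The step as a whole comes with a reaction energy in electronic energy between the minima at the two ends of the path at B3LYP-D3(BJ)/def2-SVP in the gas phase that comes to -1.1 kcal/mol. Single points on these optimised structures come next, one level after the other. The first of them delivers a barrier in electronic energy above the minimum at the reactant end of the path at M06-2X/def2-TZVP//B3LYP-D3(BJ)/def2-SVP in the gas phase that comes to 46.4 kcal/mol. For the step as a whole it has a reaction energy in electronic energy between the minima at the two ends of the path at M06-2X/def2-TZVP//B3LYP-D3(BJ)/def2-SVP in the gas phase that comes to 0.7 kcal/mol. Set against B3LYP-D3(BJ)/def2-SVP, M06-2X/def2-TZVP//B3LYP-D3(BJ)/def2-SVP raises the barrier, counted from the minimum at the reactant end of the path, by 7.6 kcal/mol, both in electronic energy in the gas phase. What does the second single point give for the saddle point? It comes out with a barrier in electronic energy above the minimum at the reactant end of the path at ωB97M-V/def2-TZVP//B3LYP-D3(BJ)/def2-SVP in the gas phase that comes to 48.1 kcal/mol. For the step as a whole, the calculation has a reaction energy in electronic energy between the minima at the two ends of the path at ωB97M-V/def2-TZVP//B3LYP-D3(BJ)/def2-SVP in the gas phase that comes to 0.8 kcal/mol. Set against B3LYP-D3(BJ)/def2-SVP, ωB97M-V/def2-TZVP//B3LYP-D3(BJ)/def2-SVP raises the barrier, counted from the minimum at the reactant end of the path, by 9.3 kcal/mol, both in electronic energy in the gas phase.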